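In `O=[C:1]1[C@H:4]2[CH:10]=[C:5](F)[C@@H:3]([O:2]1)[CH:11]=[CH:9]2>>O=[C:1]=[O:2].F[c:5]1[cH:10][cH:4][cH:9][cH:11][cH:3]1`, the drawn bonds to be made and broken are C4-C1 and C3-O2, both of them broken. As drawn, from left to right, this step is a retro-Diels-Alder loss of carbon dioxide from the bicyclic adduct of a 2-pyrone and an alkyne. The reactant `O=[C:1]1[O:2][C@H:3]2[CH:11]=[CH:9][C@@H:4]1[CH:10]=[C:5]2F` is a bicyclic lactone whose two bridgeheads, C3 and C4, each carry one hydrogen. Three bridges span these atoms. One is the ester unit: the carbonyl carbon C1 is bonded to C4, and the ring oxygen O2 is bonded to C3 and to C1. Another is the double bond C10-C5, with C10 bonded to C4 and C5 bonded to C3; the fluorine stands on C5, a direct neighbour of C3. The remaining bridge is the double bond C9-C11, with C9 bonded to C4 and C11 bonded to C3. The product side holds two separate molecules. Carbon dioxide, `O=[C:1]=[O:2]`, contains C1, its carbonyl oxygen and O2, and O2-C1 rises to a double bond. Fluorobenzene, `F[c:5]1[cH:10][cH:4][cH:9][cH:11][cH:3]1`, contains the six carbons C3, C4, C5, C9, C10 and C11 as its ring. No pair of atoms that stands apart in the reactant is joined in the products. C4-C10, C4-C9, C5-C3 and C3-C11, drawn single in the reactant, gain double-bond character as bonds of the benzene ring. C10-C5 and C9-C11, drawn double in the reactant, are bonds of that ring in the product. All energies are electronic energies in the gas phase; one set of geometries, optimised at B3LYP-D3(BJ)/def2-SVP, serves both levels; each reaction energy is taken between the separate, relaxed molecules of the two sides. The reaction energy of this step is -57.8 kcal/mol at B3LYP/def2-SVP, -52.6 kcal/mol at B3LYP-D3(BJ)/def2-SVP: a shift of +5.2 kcal/mol. Over 367 counted steps of this class, the same change of level shifts the reaction energy by +5.7 kcal/mol in the median, by +5.4 kcal/mol to +6.4 kcal/mol in eight of ten; this step, one of those counted, lies under that span. On a further step of the class, add 5.7 kcal/mol to its reaction energy at B3LYP/def2-SVP to estimate the one at B3LYP-D3(BJ)/def2-SVP; 0.7 kcal/mol is the margin, as far as that span reaches from the median; what the margin covers is the shift's spread among the counted steps, not the error of either level. This step by the rule: -57.8 kcal/mol plus 5.7 kcal/mol comes to -52.1 kcal/mol; the value computed at B3LYP-D3(BJ)/def2-SVP is -52.6 kcal/mol, 0.5 kcal/mol away, inside the margin; a step beyond the span's end nearer the median can still lie inside the margin, which is the span's longer side.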